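What sits where, as drawn in `C[C@@H:4]1[CH:6]=[C:3](c2ccco2)[CH2:2][C:8]1=[O:1]>>C/[CH:4]=[CH:6]/[C:3](c1ccco1)=[CH2:2].[C-:8]#[O+:1]`: C8 is the carbonyl carbon, double-bonded to O1. Its two ring neighbours differ: C4 carries a methyl group and a hydrogen, and C2 is a plain methylene. C3 carries the furyl group and is double-bonded to C6, which links it to C4. The reactant is a ketone in a five-membered ring.

Reading across the arrow, C4-C8 and C2-C8 break, and C8 leaves with O1 as carbon monoxide. C4-C6 rises to a double bond, C3-C2 rises to a double bond, and C6-C3 drops to a single bond. The four remaining ring carbons stay behind as a diene with the furyl group on C3.

The step drawn here, read from left to right, is a cheletropic loss of carbon monoxide from a cyclic ketone to a diene.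

The forecaster reasoned that the cost of the climb would come from stretching two carbon-carbon single bonds at once, with only partial repayment from the forming conjugation. It thought the furyl and methyl groups should ease the barrier by stabilising the developing diene. For the reaction energy it expected an uphill balance, since the two strong single bonds lost would be only partly repaid by the third carbon-oxygen bond of carbon monoxide and the extended conjugation of the furyl diene.

Time for energies. Energies are given in electronic energy at ωB97M-V/def2-TZVP//B3LYP-D3(BJ)/def2-SVP in the gas phase, unless something else is named, and a barrier is counted from the reactant at its lowest located minimum.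

The climb comes out as a barrier of 55.2 kcal/mol in electronic energy above the reactant at its lowest located minimum at ωB97M-V/def2-TZVP//B3LYP-D3(BJ)/def2-SVP in the gas phase. The blind forecast of 46.0 kcal/mol for the barrier in electronic energy above the reactant at its lowest located minimum at ωB97M-V/def2-TZVP//B3LYP-D3(BJ)/def2-SVP in the gas phase lies 9.2 kcal/mol under the calculated value.

Now the kinds of energy, one at a time, all for the same saddle point. The first rung is a barrier of 52.4 kcal/mol in electronic energy with zero-point energy above the reactant at its lowest located minimum at ωB97M-V/def2-TZVP//B3LYP-D3(BJ)/def2-SVP in the gas phase. The second rung is a barrier of 53.0 kcal/mol in enthalpy above the reactant at its lowest located minimum at ωB97M-V/def2-TZVP//B3LYP-D3(BJ)/def2-SVP in the gas phase. The third rung is a barrier of 51.4 kcal/mol in free energy (harmonic, 1 atm) above the reactant at its lowest located minimum at ωB97M-V/def2-TZVP//B3LYP-D3(BJ)/def2-SVP in the gas phase.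

The treatment of low modes after Grimme places each vibration's entropy between that of a harmonic oscillator and that of a free rotor, closer to the rotor the softer the vibration, while zero-point energy and enthalpy stay harmonic. With it the saddle point carries a barrier of 51.8 kcal/mol in free energy (low modes after Grimme, 1 atm) above the reactant at its lowest located minimum at ωB97M-V/def2-TZVP//B3LYP-D3(BJ)/def2-SVP in the gas phase.

The standard state comes last. The two entries here are a barrier of 51.4 kcal/mol in free energy (harmonic, 1 M) above the reactant at its lowest located minimum at ωB97M-V/def2-TZVP//B3LYP-D3(BJ)/def2-SVP in the gas phase and a barrier of 51.8 kcal/mol in free energy (low modes after Grimme, 1 M) above the reactant at its lowest located minimum at ωB97M-V/def2-TZVP//B3LYP-D3(BJ)/def2-SVP in the gas phase.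

Where does the count start? The minimum at the reactant end of the path is a zero of its own. From that end the calculation has a barrier of 55.2 kcal/mol in electronic energy above the minimum at the reactant end of the path at ωB97M-V/def2-TZVP//B3LYP-D3(BJ)/def2-SVP in the gas phase.

Now where the step leads. The path closes with a reaction energy in electronic energy between the minima at the two ends of the path at ωB97M-V/def2-TZVP//B3LYP-D3(BJ)/def2-SVP in the gas phase that comes to 26.3 kcal/mol. Beside it stands a reaction energy in electronic energy between the minima at the two ends of the path at B3LYP-D3(BJ)/def2-SVP in the gas phase that comes to 30.5 kcal/mol. The last entry is a reaction energy in electronic energy between the separate, relaxed molecules of the two sides at ωB97M-V/def2-TZVP//B3LYP-D3(BJ)/def2-SVP in the gas phase that comes to 26.7 kcal/mol. The blind forecast of 10.0 kcal/mol for the reaction energy in electronic energy between the separate, relaxed molecules of the two sides at ωB97M-V/def2-TZVP//B3LYP-D3(BJ)/def2-SVP in the gas phase lies 16.7 kcal/mol under the calculated value.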